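The forecaster thought of the bare alkene end on seeing `CC(C)/[CH:2]=[S+:6]/[O-:9].C[C:7](c1ccco1)=[CH2:1]>>CC(C)[C@@H:2]1[S:6][O:9][C@@:7](C)(c2ccco2)[CH2:1]1`. The step drawn here, read from left to right, is a 1,3-dipolar cycloaddition of a sulfine (a thiocarbonyl oxide) to an alkene. Partner A is `CC(C)/[CH:2]=[S+:6]/[O-:9]`, which bears C2, S6 and O9, and partner B is `[CH2:1]=[C:7](C)c1ccco1`, which bears C1 and C7.

I read the drawing now. C2 carries the isopropyl group and a double bond to S6. S6 carries O9. C1 is the methylene end of the alkene. C7 carries the methyl group and the furan ring. Two bonds form: C2-C1 and O9-C7. C2-S6 drops to a single bond. C1-C7 drops to a single bond. The new ring holds five atoms: C2, S6, O9, C7 and C1. I commit to that reading.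

Now the forecaster's reasoning. The forecaster reasoned that C1 would be the nucleophilic end of the alkene. It reasoned that C1 would push electrons toward an electrophilic C2. Positive character should then build on C7. The forecaster argued that the methyl group and the furan ring could hold that charge by conjugation. The oxygen would have to reach a tertiary carbon that would already be satisfied without it. The forecaster concluded that C2-C1 should be well along at the transition state and that O9-C7 should trail it. The forecaster expected a clearly shorter distance for C2-C1 than for O9-C7. One bond would be well formed and the other barely begun. The forecaster judged that the transition state would be central overall. The forecaster pictured the sulfine as a reactive, short-lived dipole. It reasoned that the furan ring would activate the alkene as a donor. It judged that both features should keep the barrier from the complex in check.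

Now I open the calculation. I begin with the geometry of the saddle point. The optimised structure has C2-C1 measuring 2.12 Å at the transition state. The forecast of 2.20 Å for C2-C1 came out 0.08 Å too long, which counts as a hit. Now the oxygen end of the ring: the saddle point shows O9-C7 measuring 2.61 Å. The forecast of 2.60 Å for O9-C7 came out 0.01 Å too short, which counts as a hit. For scale, the path ends with C2-C1 measuring 1.53 Å at the product end of the path and O9-C7 measuring 1.46 Å.

How far has each bond come? By bond order is meant the Wiberg bond order in the IAO basis, by charge the IAO charge, at B3LYP-D3(BJ)/def2-SVP. The saddle point carries C2-C1 with a bond order of 0.42 at the transition state and O9-C7 with a bond order of 0.15. C2-C1 stands at 42% of its change in bond order, and O9-C7 stands at 17% of its change in bond order. On average the two forming bonds stand at 29% of their change in bond order. The blind forecast that the transition state would be central does not hold: the saddle point is early.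

What does reaching this point cost? The level is ωB97M-V/def2-TZVP//B3LYP-D3(BJ)/def2-SVP in the gas phase and the energies are given in electronic energy with zero-point energy, unless something else is named; a barrier is counted from the complex of the two partners. This step's numbers are for its endo transition state, which lies above the exo one. Endo and exo go by the alkene's methyl group here, and not by its aryl group. I take the frontier orbitals to begin with. The calculation places the HOMO of partner B at -5.8 eV at B3LYP-D3(BJ)/def2-SVP, with the LUMO of partner A at -1.9 eV at B3LYP-D3(BJ)/def2-SVP. The gap from the HOMO of partner A to the LUMO of partner B at B3LYP-D3(BJ)/def2-SVP, 5.8 eV, is larger than the gap from the HOMO of partner B to the LUMO of partner A at B3LYP-D3(BJ)/def2-SVP, 3.8 eV. Turning to the flow of charge, partner B has given up 0.12 e of charge at the transition state. I look at what each partner pays now. The electronic distortion energy of partner B at B3LYP-D3(BJ)/def2-SVP in the gas phase, 8.2 kcal/mol, is smaller than that of partner A, 11.7 kcal/mol. Against that stands an electronic interaction energy of -14.3 kcal/mol between the two distorted partners at the transition state at B3LYP-D3(BJ)/def2-SVP in the gas phase. Across the whole path there is a reaction energy of -22.6 kcal/mol in electronic energy with zero-point energy between the minima at the two ends of the path at ωB97M-V/def2-TZVP//B3LYP-D3(BJ)/def2-SVP in the gas phase. Now the barrier itself, one method at a time. On the geometries optimised at B3LYP-D3(BJ)/def2-SVP, the saddle point's and those of the minima on both sides, the barrier in electronic energy with zero-point energy above the complex of the two partners in the gas phase comes to 13.6 kcal/mol at B3LYP-D3(BJ)/def2-SVP, 13.0 kcal/mol at PBE0-D3(BJ)/def2-SVP, 16.8 kcal/mol at PBE0-D3(BJ)/def2-TZVP, 18.5 kcal/mol at ωB97X-D/def2-SVP and 22.0 kcal/mol at ωB97M-V/def2-TZVP. The blind forecast of 14.0 kcal/mol for the barrier in electronic energy with zero-point energy above the complex of the two partners at ωB97M-V/def2-TZVP//B3LYP-D3(BJ)/def2-SVP in the gas phase came out 8.0 kcal/mol too low.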